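What the forecaster could see: the structures, the bonds that change, the level, the medium and the question, which concerned the boat path. What it could not see: any number of the calculation. The reaction as drawn, for my own later use: `F[C@H:8]([CH:5]=[CH2:3])[C@H:4](F)[CH:1]=[CH2:7]>>F/[CH:8]=[CH:5]\[CH2:3][CH2:7]/[CH:1]=[CH:4]/F`. As drawn, from left to right, this step is a Cope rearrangement.

Read the drawing slowly. C8 and C4 are bonded to each other, and each bears one fluorine and one hydrogen. C8 also carries a vinyl arm made of C5 and C3, with C3 as its end. C4 carries a second vinyl arm made of C1 and C7, with C7 as its end. So a chain of six carbons runs C3, C5, C8, C4, C1, C7, and its two ends can reach each other. On the way to the product C3-C7 forms and C8-C4 breaks. C3-C5 drops to a single bond, as does C1-C7, while C5-C8 rises to a double bond, as does C4-C1. In the drawn product each fluorine stands on an alkene carbon, and the new bond joins two methylene ends.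

The forecaster pictured the two allyl halves eclipsed over one another in the boat. It reasoned that this eclipsing would push the central carbons C5 and C1 into repulsive contact, and that the boat should cost more than a chair for the unsubstituted skeleton. Fluorines on C8 and C4 should weaken the breaking bond and should stabilise developing allyl character at those carbons. Both the breaking and the forming distance should lengthen as a result. Relief of the repulsion between the two carbon-fluorine dipoles was thought to help as well. Fluorine on an alkene carbon was thought to be somewhat less favourable than fluorine on a saturated carbon. The forecaster judged the overall step to be close to thermoneutral, so it expected a transition state roughly symmetric between bond breaking and bond making, central on the path. It expected the forming distance to be slightly longer than the breaking one. The forecaster concluded that the barrier should stand below the bare boat's and above a chair's.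

Now the calculation. The setting, unless another is named: electronic energy, ωB97M-V/def2-TZVP//B3LYP-D3(BJ)/def2-SVP, the gas phase, with a barrier measured from the reactant at its lowest located minimum. Between the two ends of the step there is a 0.0 kcal/mol reaction energy at ωB97M-V/def2-TZVP//B3LYP-D3(BJ)/def2-SVP in the gas phase, in electronic energy, between the reactant and the product, each at its lowest located minimum. Two checks on the medium come next. Going from the gas phase to the SMD (solvation model based on density) continuum model of acetonitrile at B3LYP-D3(BJ)/def2-SVP, in electronic energy, moves the barrier, counted from the reactant at its lowest located minimum, by 0.1 kcal/mol: the two values count as about the same. Going from the gas phase to the SMD (solvation model based on density) continuum model of toluene at B3LYP-D3(BJ)/def2-SVP, in electronic energy, moves the barrier, counted from the reactant at its lowest located minimum, by 0.0 kcal/mol: the two values count as about the same. The barrier in electronic energy above the reactant at its lowest located minimum in the gas phase, always with the saddle point and the minima on both sides as optimised at B3LYP-D3(BJ)/def2-SVP, comes to 40.2 kcal/mol at B3LYP-D3(BJ)/def2-SVP, 46.1 kcal/mol at M06-2X/6-31G(d), 41.0 kcal/mol at PBE0-D3(BJ)/def2-TZVP, 46.5 kcal/mol at ωB97X-D/def2-TZVP and 47.6 kcal/mol at ωB97M-V/def2-TZVP. The blind forecast of 37.0 kcal/mol for the barrier in electronic energy above the reactant at its lowest located minimum at ωB97M-V/def2-TZVP//B3LYP-D3(BJ)/def2-SVP in the gas phase lies 10.6 kcal/mol under the calculated value.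

On to the geometry. The six reacting atoms form a ring at the saddle point, lying roughly as in the boat form of cyclohexane. The optimised saddle point has a single imaginary frequency of 533i cm-1. Of the stretching of the two forming and breaking bonds in the imaginary mode, C8-C4 makes up 50%. The link between the two fluorine-bearing carbons has C8-C4 at 1.54 Å at the reactant end of the path, then C8-C4 at 2.19 Å at the transition state. The forecast of 2.20 Å for C8-C4 is 0.01 Å longer than the calculated value and counts as a hit. At the other end of the ring the optimised structure has C3-C7 at 2.25 Å, and the path closes with C3-C7 at 1.54 Å at the product end of the path. The blind forecast of 2.30 Å for C3-C7 at the transition state is 0.05 Å longer than the calculated value and counts as a hit.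

Next, electrons. By bond order is meant the Wiberg bond order in the IAO basis, by charge the IAO charge, at B3LYP-D3(BJ)/def2-SVP. The saddle point carries a C3-C7 bond order of 0.37 at the transition state and a C8-C4 bond order of 0.37. Around the ring there are also a C5-C8 bond order of 1.43 and a C4-C1 bond order of 1.41. The two remaining ring bonds have a C3-C5 bond order of 1.48 and a C1-C7 bond order of 1.50. Among the fluorine-bearing carbons we have C8 with a charge of 0.18 e at the reactant end of the path and C8 with a charge of 0.14 e at the transition state. Its neighbour shows C4 with a charge of 0.18 e at the reactant end of the path and C4 with a charge of 0.15 e at the transition state.

How far have the two main bonds come? C3-C7 has covered 38% of the way to its product bond order, while C8-C4 has covered 61% of the way to its product bond order. At the transition state, C3-C7 is less advanced than C8-C4. On average the two forming and breaking bonds stand at 49% of their change in bond order at the transition state. The pair has a synchronicity of 0.76 at the transition state. Along the path the bonds change in one stage. The blind forecast that the transition state would be central holds: the transition state is central.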